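`c1([C@H:1](Sc2sc3c(n2)cc(cc3)Cl)[C:7]([NH:5][c:3]2[cH:4]cccc2)=[O:6])ccccc1`
`[CH2:11]([C:12](=[O:10])[NH:13][c:8]1nc2nc(C)ncc2cc1-c1c(Cl)cccc1Cl)NC(=[O:14])OCc1ccccc1`

The moving part in these amides is the bond between a carbonyl carbon and the nitrogen attached to it: C7-N5 in case A, `c1([C@H:1](Sc2sc3c(n2)cc(cc3)Cl)[C:7]([NH:5][c:3]2[cH:4]cccc2)=[O:6])ccccc1`, and C12-N13 in case B, `[CH2:11]([C:12](=[O:10])[NH:13][c:8]1nc2nc(C)ncc2cc1-c1c(Cl)cccc1Cl)NC(=[O:14])OCc1ccccc1`. Each shows a turn about the carbon-nitrogen bond of an N-aryl amide. At each axis the drawing gives the same set of neighbours: the nitrogen holds a hydrogen and an aromatic ring carbon, and the carbonyl carbon holds an oxygen and a saturated carbon. Behind both geometries and energies stands the neural network potential OrbMol v2. The difference begins at those neighbours. In case A, C3 belongs to a phenyl ring, and C1 is a methine carbon carrying a second phenyl ring and a sulfur. In case B, C8 belongs to a fused pair of rings and has a ring nitrogen beside it, while C11 is a methylene bonded to a carbamate nitrogen, whose carbonyl oxygen is O14. That oxygen and H13 belong to the same chain, which can fold back on itself. Counting starts at the starting minimum, with gas-phase electronic energy. The first path climbs to a saddle point 15.1 kcal/mol above the start for case A. One starting conformer of each molecule was followed. End minus start of case A comes to 0.1 kcal/mol, and the two count as level. The side of O6 of case A is held by C3 in the form it leaves and by H5 in the form it reaches. Two torsions follow this exchange. The dihedral angle O6-C7-N5-H5 of case A moves from about 170° through 58° at the saddle to about -5°. The torsion O6-C7-N5-C3 of case A goes from about 10° in the form it leaves to -74° at the saddle and to about 180° in the form it reaches. At the saddle point C3 and H5 of case A straddle the carbonyl plane and lean toward O6. Bond lengths and the angle sum at nitrogen give the state of the atoms around the axis. C7-N5 of case A is 1.36 Å in the form it leaves, 1.44 Å in the transition structure and 1.36 Å in the form it reaches. The angle sum at N5 of case A reads about 340° in the transition structure, against 357° in the form it leaves and 360° in the form it reaches. The neighbouring bonds of the carbonyl carbon can be read in the same way. In the form it leaves C7-O6 of case A is 1.21 Å, at the transition state 1.20 Å, in the form it reaches 1.21 Å. C7-C1 of case A is 1.54 Å in the form it leaves, 1.53 Å at the saddle and 1.53 Å in the form it reaches. OrbMol v2 approximates ωB97M-V/def2-TZVPD. N5-C3 of case A turns as well on the way. The twist about N5-C3 (zero when flat) of case A moves from about 20° through about 15° at the saddle to about 70°. The second path involves a climb of 9.2 kcal/mol to the saddle point for case B. The step of case B ends 1.2 kcal/mol above its start. In the form it leaves H13 of case B stands on the side of O10, and in the form it reaches C8 does. C12-N13 of case B goes from 1.40 Å in the form it leaves to 1.44 Å at the transition state and to 1.39 Å in the form it reaches. Each molecule has a single computed saddle point here, and others may exist. The chain beyond C11 supplies the remaining motion, with O14 as the atom to follow. In the form it leaves the contact H13···O14 of case B is 3.9 Å, at the saddle point 2.2 Å, in the form it reaches 2.0 Å. A turn about C12-C11 of case B comes with the motion. Case A has the higher barrier, 5.9 kcal/mol above that of case B. Case A carries a chlorinated benzothiazole on the sulfur at C1, and case B a dichlorophenyl ring on the carbon beside C8, along with a methyl group on the other ring and a benzyl group at the end of the carbamate. These molecules differ in more than the groups beside the axis.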